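What sits on the reacting atoms here, and what sits next to them? You can read all of it off the drawing: `O=[C:6]1C[CH:2]=[C:4](O)[O:5]1>>O=[C:6]1C[CH:2]1[C:4](O)=[O:5]`. The bonds that change in this step: a carbon-carbon bond forms, a carbon-oxygen bond breaks, a carbon-oxygen single bond becomes a double bond and a carbon-carbon double bond becomes a single bond; the members of its class, steps that start from one molecule, drawn from a public data set and recomputed here, share this pattern. The class takes in which changing bonds share an atom and leaves out all else in a structure; in size the members go up to 10 non-hydrogen atoms.

Take the reactant. You have a five-membered ring made of C6, a methylene carbon, C2, C4 and O5. C6 is a carbonyl carbon: it carries a doubly bonded oxygen outside the ring and sits between the methylene carbon and the ring oxygen O5. C2 carries one hydrogen and has the methylene carbon as its neighbour on one side; on the other side it is joined to C4 by the ring's double bond. C4 carries a hydroxyl group and is bonded to O5, which links it to C6. Which bonds change, then? C6-O5 breaks. C6-C2 forms, between two atoms that share the methylene carbon as a neighbour in the reactant. C4-O5 rises to a double bond, and C4-C2 drops to a single bond. At the saddle point, C2, C4, O5 and C6 form a ring of four atoms. And what is new in the product? You now have a three-membered ring of C6, C2 and the methylene carbon, a cyclopropanone. C2 bears a carboxylic acid group, in which O5 is the carbonyl oxygen on C4.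

In this class one molecule passes through the saddle point; its barriers here are measured from the minimum at the reactant end of the path, at B3LYP-D3(BJ)/def2-SVP, on that level's own geometries and harmonic frequencies, the gas ideal at 1 atm, 298.15 K. From electronic to Gibbs free energy a barrier adds three changes: zero-point energy, thermal enthalpy, and entropy times minus the temperature. For this step the calculation gives 39.4 kcal/mol in electronic energy and 37.3 kcal/mol in free energy: its correction is -2.1 kcal/mol. One molecule keeps its translation and nearly all its rotation: the entropy term alone comes to -0.4 kcal/mol. Four in five of 79 counted steps of the class show a correction from -3.5 kcal/mol to -0.3 kcal/mol, median -1.8 kcal/mol; this step's correction lies inside that range. On a further step of the class take 1.8 kcal/mol off the electronic barrier and keep a margin of 1.7 kcal/mol: that held in at least four of five counted steps. What the median correction gives here, 37.6 kcal/mol, misses the computed 37.3 kcal/mol by 0.3 kcal/mol: inside the margin.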